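`O=[S:6]1(=O)[CH2:8][CH:7]=[CH:3][C@H:1]1c1ccc(Br)cc1>>O=[S:6]=O.Brc1ccc(/[CH:1]=[CH:3]/[CH:7]=[CH2:8])cc1`

`O=[S:6]1(=O)[CH2:8][CH:7]=[CH:3][C@H:1]1Cl>>O=[S:6]=O.Cl/[CH:1]=[CH:3]/[CH:7]=[CH2:8]`

Each of the two reactions drawn here, read from left to right, is a cheletropic loss of sulfur dioxide from a 3-sulfolene to a diene.

Both reactants are built on the same five-membered ring, closed by S6, C8, C7, C3 and C1. S6 carries two doubly bonded oxygen atoms and is singly bonded to C8 and to C1. C8 is a methylene carbon, C7 and C3 are joined by the ring's double bond, and C1 is a stereocentre bearing one hydrogen. In both reactions C8-S6 and C1-S6 break, and no bond forms between atoms that were apart. In the same step C7-C3 drops to a single bond, C8-C7 rises to a double bond and C3-C1 rises to a double bond. S6 leaves with its two oxygen atoms as sulfur dioxide, and the four carbons remain as an open chain running C1, C3, C7, C8. The one group that is changed sits on C1, an atom that loses its bond to sulfur. In the 4-bromophenyl member it is a benzene ring attached to C1 through one ring carbon, with bromine on the ring carbon opposite; in the chloro member it is a chlorine atom bonded directly to C1. Each diene keeps that group on C1, has a methylene end at C8, and has a trans C3-C1 double bond.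

The numbers compared are electronic energies in the gas phase; no lower barrier is named where the two lie within 1.0 kcal/mol; the two barriers have the same kind of zero: the reactant at its lowest located minimum; the geometries come from B3LYP-D3(BJ)/def2-SVP for both levels.

The 4-bromophenyl member's barrier stands at 26.8 kcal/mol and the chloro member's at 27.9 kcal/mol at M06-2X/def2-TZVP; between the two lies a gap of 1.1 kcal/mol, the 4-bromophenyl member being the lower.

For the 4-bromophenyl member the barrier at ωB97M-V/def2-TZVP is 29.4 kcal/mol, for the chloro member it is 30.3 kcal/mol: the two lie 0.9 kcal/mol apart, too close to call.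

From M06-2X/def2-TZVP to ωB97M-V/def2-TZVP the 4-bromophenyl member's barrier moves by +2.6 kcal/mol and the chloro member's by +2.4 kcal/mol; with its sign, as the chloro member's barrier less the 4-bromophenyl member's, the gap reads +1.1 kcal/mol and then +0.9 kcal/mol: a move of 0.2 kcal/mol.

For the 438 pairs counted in this class, which 294 reactions make up, a single barrier moves by a median of 2.1 kcal/mol, the gap of a pair by a median of 0.2 kcal/mol, signs left aside; eight of ten gaps stay within 0.4 kcal/mol; counted over the 280 pairs whose gap is called at M06-2X/def2-TZVP: the same order at ωB97M-V/def2-TZVP in 267, the other order in none, too close to call in 13; this pair is among those counted.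

Where a further pair of the class comes in, the gap at M06-2X/def2-TZVP carries over to ωB97M-V/def2-TZVP as it is, within 0.4 kcal/mol in eight cases of ten; a single barrier is another matter: its median move, 2.1 kcal/mol, is at least twice the gap's, 0.2 kcal/mol; these numbers are on the change of level alone, not on how true either level is.

For this pair the gap's move is 0.2 kcal/mol: within the 0.4 kcal/mol that covers eight cases of ten; the pair's order, called at M06-2X/def2-TZVP, comes too close to call at ωB97M-V/def2-TZVP.

How often such an estimate holds was counted on some computed cases of the class; for further cases it may hold less often.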